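On seeing the two structures, the forecaster thought of a concerted addition of a nitrogen-hydrogen bond across a carbon-nitrogen double bond. I pin down the atoms and commit to them. Partner A is `[NH2:1]/[CH:2]=[N:8]/N`, which bears N1, C2, H1 and N8, and partner B is `[H]/[N:4]=[CH:3]/C(=O)O`, which bears C3 and N4. In partner A, N8 carries an amino group and a double bond to C2. C2 also holds N1, and N1 carries H1. In partner B, C3 carries the carboxylic acid group and a double bond to N4.

Now I list what must change. C3-N8 forms. N4-H1 forms. N1-H1 breaks. N1-C2 rises to a double bond. C2-N8 drops to a single bond. C3-N4 drops to a single bond. The atoms N8, C2, N1, H1, N4 and C3 make a ring of six at the transition state. In the product, N8 is bonded to C2, C3 and its amino nitrogen. C3 then holds N8, N4 and the carboxylic acid group.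

I go back to the forecast and follow it step by step. The forecaster pictured N8 attacking C3. It pictured H1 moving from N1 to N4 in the same event. The forecaster expected the carboxylic acid group to make C3 a better electrophile. The forecaster reasoned that an addition with no catalyst should cost energy, and that a proton moving between two nitrogens should add to the cost. The forecaster reasoned that C3-N8 would lead and that the proton transfer would lag. It thought electron density would build on N4 during the attack on C3. Only then would N4 pull H1 away from N1. N1-H1 should stretch modestly, and N4-H1 should still be a long contact. The forecaster judged the transition state to be central.

That ends the forecast, and I turn to the calculation. Energies need one convention. Unless something else is named, an energy here is an electronic energy at ωB97M-V/def2-TZVP on geometries from B3LYP-D3(BJ)/def2-SVP in the gas phase, and a barrier is counted from the complex of the two partners. I split the cost at the transition state into its parts. The electronic distortion energy of partner B at B3LYP-D3(BJ)/def2-SVP in the gas phase, 16.1 kcal/mol, is smaller than that of partner A, 17.2 kcal/mol. Against these two stands an electronic interaction energy of -27.2 kcal/mol between the two distorted partners at the transition state at B3LYP-D3(BJ)/def2-SVP in the gas phase. How high is the climb from the complex? With the saddle point and the minima on both sides kept as optimised at B3LYP-D3(BJ)/def2-SVP, the barrier in electronic energy above the complex of the two partners in the gas phase comes to 15.0 kcal/mol at B3LYP-D3(BJ)/def2-SVP, 16.7 kcal/mol at M06-2X/def2-TZVP and 17.3 kcal/mol at ωB97M-V/def2-TZVP. The blind forecast of 28.0 kcal/mol for the barrier in electronic energy above the complex of the two partners at ωB97M-V/def2-TZVP//B3LYP-D3(BJ)/def2-SVP in the gas phase lies 10.7 kcal/mol over the calculated value. The path ends in the product, and the calculation gives a reaction energy in electronic energy between the minima at the two ends of the path at ωB97M-V/def2-TZVP//B3LYP-D3(BJ)/def2-SVP in the gas phase that comes to -16.4 kcal/mol.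

Now the saddle point itself. It carries a single imaginary frequency of 845i cm-1. What moves in that mode? Of the stretching of the three forming and breaking bonds in the imaginary mode, N4-H1 makes up 61%. Of the stretching of the three forming and breaking bonds in the imaginary mode, C3-N8 makes up 3%.

I take the proton's old bond next. The optimised structures take me from an N1-H1 distance of 1.02 Å at the reactant end of the path to an N1-H1 distance of 1.17 Å at the transition state. The forecast of 1.18 Å for N1-H1 is 0.01 Å longer than the calculated value and counts as a hit.

I cross the ring to the receiving nitrogen. There the saddle point has an N4-H1 distance of 1.46 Å. For that contact, the forecast of 1.42 Å for N4-H1 is 0.04 Å shorter than the calculated value and counts as a hit. The path ends with an N4-H1 distance of 1.02 Å at the product end of the path.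

The carbon-nitrogen contact remains. I read a C3-N8 distance of 1.79 Å at the transition state and then a C3-N8 distance of 1.48 Å at the product end of the path.

Does charge pass between the partners? I need one more convention here. The bond orders are of Wiberg's kind, in the IAO basis and the charges are IAO charges, at B3LYP-D3(BJ)/def2-SVP. Partner A has given up 0.27 e of charge at the transition state, and partner B has taken up 0.27 e of charge at the transition state.

Now I go round the ring by bond order. The three bonds that form or break stand at a bond order of 0.54 for C3-N8 at the transition state, a bond order of 0.31 for N4-H1 and a bond order of 0.58 for N1-H1. The other three ring bonds stand at a bond order of 1.48 for N1-C2, a bond order of 1.47 for C2-N8 and a bond order of 1.40 for C3-N4.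

How far has each bond come? C3-N8 has covered 58% of the way to its product bond order. N4-H1 has covered 33% of the way to its product bond order. N1-H1 has covered 34% of the way to its product bond order. On average the three forming and breaking bonds stand at 42% of their change in bond order. The blind forecast that the transition state would be central holds: the saddle point is central.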